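In `C[NH:7][C:1](=[O:5])[C@H:8](C)[CH:4]=O>>C[CH:8]=[C:1]=[O:5].C[NH:7][CH:4]=O`, N7-C4 forms. C8-C4 breaks. N7-C1 breaks. This step is classed by the bonds that change in it: a carbon-nitrogen bond forms, a carbon-carbon bond breaks, a carbon-nitrogen bond breaks and a carbon-carbon single bond becomes a double bond; the other members are steps that start from one molecule, taken from two public data sets and computed anew, that share this pattern. The class takes in which changing bonds share an atom and leaves out all else in a structure; in size the members go up to 10 non-hydrogen atoms. The reactant `C[NH:7][C:1](=[O:5])[C@H:8](C)[CH:4]=O` is an open-chain amide that also carries an aldehyde group. Its central carbon C8 is a stereocentre bearing a hydrogen, a methyl group, the amide carbon C1 and the aldehyde carbon C4. C1 bears the carbonyl oxygen O5 and the nitrogen N7, and N7 in turn bears a methyl group and a hydrogen. C4 bears a hydrogen and a doubly bonded oxygen that takes no label. C8-C1, a single bond as drawn, rises to a double bond. At the saddle point the four atoms N7, C1, C8 and C4 form a ring, and O5 lies outside it. The single reactant gives two molecules. One is the ketene `C[CH:8]=[C:1]=[O:5]`, in which C1 is doubly bonded to both C8 and O5, and C8 now bears a methyl group and a hydrogen beside C1. The other is the formamide `C[NH:7][CH:4]=O`, in which C4 now bears N7 in place of C8, and N7 bears C4 in place of C1. The geometries come from B3LYP-D3(BJ)/def2-SVP; the barriers, electronic energies in the gas phase, count from the minimum at the reactant end of the path. The barrier of this step: 57.8 kcal/mol at B3LYP/def2-SVP; 56.3 kcal/mol at B3LYP-D3(BJ)/def2-SVP; the move, -1.5 kcal/mol. That move has a median of -0.5 kcal/mol in its class (419 steps computed alike) and runs from -1.5 kcal/mol to +0.1 kcal/mol in eight of ten: this step lies at the lower edge of that span. In the median the class hardly moves, by -0.5 kcal/mol: what matters is the allowance; take the barrier at B3LYP/def2-SVP of a next step computed alike and add the median of its class; the barrier at B3LYP-D3(BJ)/def2-SVP should lie within 1.0 kcal/mol of that: it held in eight of ten or more of these steps. With nothing added this step's barriers at B3LYP/def2-SVP and at B3LYP-D3(BJ)/def2-SVP lie 1.5 kcal/mol apart; once the median is added the distance is 1.0 kcal/mol (the sum: 57.3 kcal/mol): within the allowance. This step belongs to the 419 steps counted.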